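In `[CH2:8]=[NH+:6][CH2-:4].[CH4:7]>>[CH3:8][NH:6][CH2:4][CH3:7]`, C4-C7 and C8-H7 have to be made and C7-H7 has to be broken: how high is the barrier of this step, and how much of that figure belongs to the kind of calculation behind it?

A class here gathers steps in which the same bonds change; in this step a carbon-carbon bond forms, a carbon-hydrogen bond forms, a carbon-hydrogen bond breaks and a carbon-nitrogen double bond becomes a single bond; its fellow members are steps that start from two molecules, from a public data set, recomputed here. Of a structure only the changing bonds, and which of them have an atom in common, decide on membership; 10 non-hydrogen atoms is the largest member's size.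

Let us take the two molecules in turn. The partner `[CH2:8]=[NH+:6][CH2-:4]` is a chain of three heavy atoms: C8, N6 and C4. C8 is a methylene end, joined to N6 by a double bond. N6 bears one hydrogen and the formal positive charge. C4 is the other methylene end, joined to N6 by a single bond, and it bears the formal negative charge. The second molecule, `[CH4:7]`, is methane: C7 holds four hydrogens, and H7 is the one that moves. C7 binds to C4 at one end of the chain, and H7 passes to C8 at the other. C8-N6 drops to a single bond. At the saddle point the reacting atoms C4, C7, H7, C8 and N6 form a ring of five atoms. The product `[CH3:8][NH:6][CH2:4][CH3:7]` is a neutral amine: C4 now bears C7 and two hydrogens, C7 and C8 are methyl groups, with the former H7 on C8, and N6 links C4 and C8 by single bonds.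

On geometries from B3LYP-D3(BJ)/def2-SVP throughout: electronic energies in the gas phase, with barriers from the separated molecules. From B3LYP-D3(BJ)/def2-SVP to ωB97M-V/def2-TZVP this step's barrier goes from 33.9 kcal/mol to 36.1 kcal/mol: by +2.2 kcal/mol. For that change the class's median is +3.1 kcal/mol over 78 steps computed alike; eight of ten lie between +1.0 kcal/mol and +6.3 kcal/mol; this step lies inside that span. The class's median move, +3.1 kcal/mol, is smaller than the allowance, so it is the allowance that counts; the barrier at ωB97M-V/def2-TZVP of a next step computed alike is estimated by its barrier at B3LYP-D3(BJ)/def2-SVP with the class's median added, give or take 3.2 kcal/mol: in the class itself that held for eight of ten or more of the steps. Left as it stands, this step's 33.9 kcal/mol at B3LYP-D3(BJ)/def2-SVP lies 2.2 kcal/mol from its barrier at ωB97M-V/def2-TZVP; the sum with the median, 37.0 kcal/mol, is 0.9 kcal/mol off, within the allowance. This step is itself among the 78 steps counted.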